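The bonds to be made and broken carry their atom labels in the reaction as drawn, `COc1cccc[c:5]1[C:1](=O)[N:8]=[N+:9]=[N-:3]>>COc1cccc[c:5]1[N:8]=[C:1]=O.[N:9]#[N:3]`. As drawn, from left to right, this step is a Curtius rearrangement. C5-N8 forms, while C5-C1 and N8-N9 break. One molecule stands on the left of the arrow and two stand on the right. The reactant `COc1cccc[c:5]1[C:1](=O)[N:8]=[N+:9]=[N-:3]` is an acyl azide built on a six-membered benzene ring. C5 is the ring carbon that bears the carbonyl carbon C1. The ring carbon next to C5 bears a methoxy group, and the other four ring carbons each bear a hydrogen atom. C1 has three neighbours as drawn: C5, the carbonyl oxygen and N8. The azide chain runs from N8 through N9 to N3. N8 is bonded to C1 and N9 and carries no formal charge, N9 carries the positive formal charge, and N3 is the terminal atom with the negative formal charge. Double bonds join N8 to N9 and N9 to N3. Breaking N8-N9 releases N9 and N3 as one unit, dinitrogen `[N:9]#[N:3]`, in which the bond N9-N3, drawn double in the reactant, is a triple bond. C1-N8 rises to a double bond, and the remaining product is the aryl isocyanate `COc1cccc[c:5]1[N:8]=[C:1]=O`. New in it is a nitrogen on the ring: C5 now bears N8, and C1 now stands at the end of the chain, with a double bond to N8 and a double bond to its oxygen. Counted from the reactant at its lowest located minimum: electronic energies, gas phase, geometries from B3LYP-D3(BJ)/def2-SVP throughout. The barrier of this step: 35.8 kcal/mol at B3LYP/def2-SVP; 36.2 kcal/mol at B3LYP-D3(BJ)/def2-SVP; the move, +0.4 kcal/mol. Among the 203 steps of its class computed alike the median move is +0.3 kcal/mol; between -0.2 kcal/mol and +0.6 kcal/mol lie eight of ten: this step lies inside that span. Between B3LYP/def2-SVP and B3LYP-D3(BJ)/def2-SVP the class's median move is small, +0.3 kcal/mol: on a next step of this class computed alike it is the allowance that counts: 0.5 kcal/mol around the barrier at B3LYP/def2-SVP with the median added, as in eight of ten or more of these steps. Tried on this step: 36.1 kcal/mol expected, 36.2 kcal/mol found at B3LYP-D3(BJ)/def2-SVP: off by 0.1 kcal/mol, inside the allowance. B3LYP-D3(BJ)/def2-SVP puts this step's barrier too high: on the same geometries ωB97M-V/def2-TZVP gives 27.3 kcal/mol.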